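`CC(=O)Oc1cc[c:2](-[c:8]2[n:5][o:1][c:9](=O)[o:6]2)cn1`

The reacting carbon C2 belongs to a pyridine ring: its two ring neighbours each carry one hydrogen, and one of them stands next to the ring nitrogen. Across the ring from C2, on the carbon beside that nitrogen, sits an acetoxy group. The remaining substituent on C2 is a five-membered ring, joined through its carbon C8. The step as drawn is `CC(=O)Oc1cc[c:2](-[c:8]2[n:5][o:1][c:9](=O)[o:6]2)cn1>>CC(=O)Oc1cc[c:2]([N:5]=[C:8]=[O:6])cn1.O=[C:9]=[O:1]`.

The step drawn here, read from left to right, is a loss of carbon dioxide from a dioxazolone to an isocyanate (the Lossen type).

What does the five-membered ring hold? Its atoms run C8, N5, O1, C9, O6, and O6 closes back onto C8: two carbons, one nitrogen and two oxygens. C8 is double-bonded to N5, and N5 is single-bonded to O1. C9 is a carbonyl carbon, with an unlabelled oxygen double-bonded to it and single bonds to O1 and O6.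

What stands on the product side? There are two molecules. One is the pyridine with its acetoxy group, and C2 now carries the chain N5, C8, O6, with a double bond from N5 to C8 and another from C8 to O6. The other is a molecule of three atoms: C9 with O1 and the unlabelled oxygen, each double-bonded to it.

Which bonds are new, and which are gone? C2-N5 forms, and N5 now has C2 as a partner where it had O1. C2-C8 breaks. N5-O1 breaks and C9-O6 breaks, which opens the five-membered ring at two places. C8-O6 rises to a double bond, and O1-C9 rises to a double bond.

Reaction energies are differences between the separate, relaxed molecules of the two sides; electronic energies in the gas phase are used throughout; one set of geometries, optimised at B3LYP-D3(BJ)/def2-SVP, serves both levels.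

For this step the calculation gives a reaction energy of -41.4 kcal/mol at B3LYP-D3(BJ)/def2-SVP and of -37.7 kcal/mol at ωB97M-V/def2-TZVP; the shift is +3.7 kcal/mol.

Among the 256 steps counted for this class, shifts run from +2.8 kcal/mol to +3.5 kcal/mol in eight cases of ten, with a median of +3.1 kcal/mol; among those counted, this step lies over that span.

On a further step of the class, the reaction energy at ωB97M-V/def2-TZVP is estimated as the one at B3LYP-D3(BJ)/def2-SVP plus 3.1 kcal/mol, allowing 0.4 kcal/mol, that span's farthest reach from its median; that margin is on the change of level alone.

On this step: -41.4 kcal/mol plus 3.1 kcal/mol gives -38.3 kcal/mol; at ωB97M-V/def2-TZVP the calculation gives -37.7 kcal/mol, a gap of 0.6 kcal/mol, outside the margin.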